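Question: for the step `C=[C:3](C)[O:7][N:9](O)[NH2:5]>>C=[C:3](C)[NH2:5].O[N:9]=[O:7]`, how high is the barrier, how long are the changing bonds at the saddle point, and where does the saddle point lie between the two sides?

The forecaster pictured a four-centre rearrangement on seeing the structures. It reasoned that four reacting atoms would have to close into a small ring at the saddle point. The forecaster argued that such a ring should make the forming and breaking bonds overlap poorly, so that the barrier should be above that of a simple polar addition. The forecaster then thought that several features would bring the barrier down again. It reasoned that the nitrogen-nitrogen and nitrogen-oxygen bonds of the reactant should be weak, and that the lone pairs on the neighbouring heteroatoms could push electron density into the breaking bonds. The forecaster held that the alkene carbon with its methyl group would be willing to accept the migrating nitrogen. It expected the products to be markedly more stable than the reactant, so that the barrier should stay below that of a four-centre shift of strong bonds. The forecaster inferred from the same expected release of energy that the transition state should not be late. It guessed a stretched new carbon-nitrogen bond and a lengthened carbon-oxygen bond, and it expected formation and cleavage to be comparably advanced. The forecaster concluded that the transition state would be central.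

Now the structures themselves. In the reactant `C=[C:3](C)[O:7][N:9](O)[NH2:5]`, C3 is bonded to O7, O7 to N9 and N9 to N5, and N9 also bears a hydroxyl group. In the products `C=[C:3](C)[NH2:5]` and `O[N:9]=[O:7]`, the amino nitrogen sits on C3. So C3-N5 forms, C3-O7 breaks, N9-N5 breaks, and N9-O7 rises to a double bond. C3, O7, N9 and N5 make up a ring of four atoms at the transition state.

The geometry comes next. The calculation gives 1.88 Å for C3-N5 and 1.89 Å for C3-O7 and 1.46 Å for N9-N5 at the transition state. For what lies behind these lengths a convention is needed: by bond order is meant the Wiberg bond order in the IAO basis, by charge the IAO charge, at B3LYP-D3(BJ)/def2-SVP on the data set's geometries. The calculation then gives C3-N5 with a bond order of 0.51 at the transition state and C3-O7 with a bond order of 0.46. On the nitrogen-nitrogen bond, the bond order of C3-O7 at the transition state, 0.46, is smaller than that of N9-N5, 0.97. The fourth ring bond appears as N9-O7 with a bond order of 1.14 at the transition state. On how far each has come: C3-N5 stands at 44% of its change in bond order, and C3-O7 stands at 54% of its change in bond order. For the third bond, N9-N5 stands at 11% of its change in bond order. Over the ring, on average the three forming and breaking bonds stand at 36% of their change in bond order, and the calculation gives a synchronicity of 0.65 at the transition state. The charges in the ring are 0.20 e on C3 at the transition state, -0.44 e on O7 and -0.26 e on N5.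

The question of height remains, and for it a convention holds: unless something else is named, an energy here is an electronic energy at B3LYP-D3/TZVP in the gas phase, and a barrier is counted from the reactant as the data set optimised it on its own. The energies are the RGD1 data set's own, at B3LYP-D3/TZVP; the set assigned the saddle point to this reaction with a trained classifier and reports no path followed from it at a DFT level; bond orders and charges are ours, at B3LYP-D3(BJ)/def2-SVP on the data set's geometries. The calculation gives a barrier of 57.1 kcal/mol in electronic energy at B3LYP-D3/TZVP in the gas phase (above the reactant as the data set optimised it on its own). Between the two sides it gives a reaction energy of -21.5 kcal/mol in electronic energy at B3LYP-D3/TZVP in the gas phase (between the molecules of the two sides, each as the data set optimised it on its own). The way back has a 78.6 kcal/mol reverse barrier in electronic energy at B3LYP-D3/TZVP in the gas phase (above the separate products, each as the data set optimised it on its own).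

The verdicts follow, item by item. On the new bond: the blind forecast of 2.00 Å for C3-N5 at the transition state came out 0.12 Å too long, which counts as a hit. On the carbon-oxygen bond: the forecast of 1.90 Å for C3-O7 came out 0.01 Å too long, which counts as a hit. On the place of the saddle point: the blind forecast that the transition state would be central does not hold: this is an early transition state. On the height: the blind forecast of 33.0 kcal/mol for the barrier in electronic energy at B3LYP-D3/TZVP in the gas phase (above the reactant as the data set optimised it on its own) came out 24.1 kcal/mol too low.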